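The fluoro member: `F[C:1]([CH:2]=[CH2:8])=[CH2:3].c1ccc([C:4](c2ccccc2)=[S:7])cc1>>F[C:1]1=[CH:2][CH2:8][C:4](c2ccccc2)(c2ccccc2)[S:7][CH2:3]1`. The chloro member: `Cl[C:1]([CH:2]=[CH2:8])=[CH2:3].c1ccc([C:4](c2ccccc2)=[S:7])cc1>>Cl[C:1]1=[CH:2][CH2:8][C:4](c2ccccc2)(c2ccccc2)[S:7][CH2:3]1`. Taken from left to right as drawn, each of the two reactions is a hetero-Diels-Alder reaction of a diene with a thiocarbonyl compound.

Both members share the thiocarbonyl compound, in which C4 carries two phenyl rings and a double bond to S7, and both start from a four-carbon diene, with the double bonds C8-C2 and C1-C3 linked through the single bond C2-C1. On the left-hand side of each reaction these two stand as separate molecules; on the right-hand side stands one molecule, a six-membered ring of five carbons and one sulfur. The right-hand side has two bonds that the left-hand side has not: C8-C4 forms between a methylene end of the diene and the thiocarbonyl carbon, and C3-S7 forms between the other methylene end and the sulfur. C4-S7 drops to a single bond, as do C8-C2 and C1-C3, and C2-C1 rises to a double bond. No pair of atoms bonded on the left-hand side is parted on the right-hand side.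

The one group that is changed stands on C1: a fluorine atom in the fluoro member, a chlorine atom in the chloro member. On the left-hand side, C1 is an inner carbon of the diene, so the group sits on an atom whose bonds change, C1-C3 and C2-C1. On the right-hand side, C1 is a ring carbon, double-bonded to C2 and singly bonded to C3; the group sits on that atom, next to C3, an end of the new bond C3-S7, and two bonds from C8, an end of the new bond C8-C4.

The same structures, those optimised at B3LYP-D3(BJ)/def2-SVP, are used at both levels; both reaction energies are defined alike: the difference between the separate, relaxed molecules of the two sides, with the left-hand side subtracted; neither the kind of energy nor the medium changes: each number is an electronic reaction energy in the gas phase; reaction energies are ranked with their signs, the more negative being the lower, and not ranked at 1.0 kcal/mol or less apart. Taken at B3LYP/def2-SVP, the reaction energy is -18.5 kcal/mol in the fluoro member's case and -20.0 kcal/mol in the chloro member's; the chloro member's reaction energy is the lower of the two, by 1.5 kcal/mol. The fluoro member's reaction energy at B3LYP-D3(BJ)/def2-SVP amounts to -31.1 kcal/mol, the chloro member's to -32.7 kcal/mol, so that the chloro member lies 1.6 kcal/mol lower. The difference, the chloro member's reaction energy less the fluoro member's, is itself a reaction energy: that of a formal exchange, the chloro member's reaction run forwards and the fluoro member's run backwards. The fluoro member's reaction energy shifts by -12.6 kcal/mol between B3LYP/def2-SVP and B3LYP-D3(BJ)/def2-SVP; the chloro member's shifts by -12.7 kcal/mol: the difference goes from -1.5 kcal/mol to -1.6 kcal/mol, a change of 0.1 kcal/mol. Within the class (32 counted pairs from 54 reactions), this change of level shifts a reaction energy by 11.6 kcal/mol and the difference within a pair by 0.5 kcal/mol, median sizes; in eight pairs out of ten the difference changes by at most 0.7 kcal/mol; a lower member can be named at B3LYP/def2-SVP in 25 pairs: at B3LYP-D3(BJ)/def2-SVP the same member is lower in 23, the other in none, and the call is too close in 2; this pair is one of the pairs counted for the class. If a pair is a new one of this class, estimate the difference at B3LYP-D3(BJ)/def2-SVP by the one at B3LYP/def2-SVP; eight times out of ten the two lie within 0.7 kcal/mol; in 23 of the 25 ranked pairs the lower member stays the same; a difference changes by 0.5 kcal/mol in the median, a reaction energy on its own shifts by 11.6 kcal/mol: at least twice as much; agreement between the two settings is counted; the accuracy of either level is a separate matter. This pair: a change of 0.1 kcal/mol in the difference, within the 0.7 kcal/mol that covers eight pairs in ten; the chloro member stays the lower member, at B3LYP/def2-SVP and at B3LYP-D3(BJ)/def2-SVP.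

How often such an estimate holds was counted on some computed cases of the class; for further cases it may hold less often.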